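Note to self on this one: the forecaster saw the structures and which bonds change, and it saw no computed number. The reaction as drawn: `c1cc(C)cc(N2CCN(c3[c:2]([N+]([O-])=O)[cH:3][c:6](N4C(=O)[C@H](CC4=O)c4ccccc4)cc3)CC2)c1C.[CH3:4]>>c1([C@H]2CC(N([C:6]3C=CC(N4CCN(c5cc(ccc5C)C)CC4)=[C:2]([C@H:3]3[CH3:4])[N+](=O)[O-])C2=O)=O)ccccc1`. The change drawn is an addition of a small carbon radical to a ring carbon of a six-membered aromatic ring.

Reading the drawing: C3 is the ring CH between C2, which carries the nitro group, and C6, which carries the imide nitrogen. C4 is the methyl carbon. C3-C4 forms. In the product C3 carries a hydrogen and the methyl group, C6-C3 and C3-C2 are drawn as single bonds, and C6 carries the unpaired electron.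

The forecaster reasoned that attack at C3 would put the spin mainly on the two ortho carbons and the para carbon. It reasoned that the nitro group and the imide nitrogen should stabilise that spin. The forecaster expected the nitro group to make the ring a better acceptor for the slightly nucleophilic methyl radical. The barrier should then lie below that of the same addition to benzene. The forecaster thought the two neighbouring substituents would cost little because the methyl radical should come in from above the ring. It assumed that dispersion attraction with the large molecule would lower the barrier further. The forecaster concluded that this small reactive radical should meet an early transition state with the forming C3-C4 bond long.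

Now the calculation. Both geometries and energies were computed with a neural network potential, OrbMol v2. For these notes, gas-phase electronic energy is meant, measured from the separated molecules.

The step comes out with a barrier of 4.4 kcal/mol. The blind guess of 7.0 kcal/mol for the barrier ended up 2.6 kcal/mol too high. For the whole step the calculation gives a -22.9 kcal/mol reaction energy between the isolated, relaxed molecules of the two sides. The path was traced from one initial conformer.

On to the geometry, ring bonds at the attacked carbon to begin with. The two of them show C6-C3 at 1.38 Å at the start of the path and a C3-C2 distance of 1.38 Å in the path's first minimum. Then come a C6-C3 distance of 1.40 Å at the saddle and a C3-C2 distance of 1.41 Å in the transition state. Beside these stand a C6-C3 distance of 1.49 Å in the path's last minimum and a C3-C2 distance of 1.50 Å at the end of the path.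

The new bond itself remains, and the calculation returns C3-C4 of length 1.55 Å at the end of the path and a C3-C4 distance of 2.21 Å in the transition state. The forecast of 2.31 Å for C3-C4 was 0.10 Å too long. The potential imitates ωB97M-V with def2-TZVPD. One shift fitted to DFT on related steps raised the energy of the separated reactants by four tenths of a kcal/mol.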